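A: Take the drawn reaction, `COc1cccc([C@:5]2(C)[CH2:2][C:1](=O)[O:6]2)c1>>COc1cccc([C:5](C)=[CH2:2])c1.O=[C:1]=[O:6]`. The ring carbon C5 carries a methyl group and a meta-methoxyphenyl group, and it is bonded to the ring oxygen O6.

B: And the other two ring atoms?

A: C2 is a methylene carbon, bonded to C5 and C1. C1 is the carbonyl carbon: it is bonded to C2 and O6, and doubly bonded to an oxygen outside the ring.

B: What kind of ring is that?

A: A four-membered lactone ring, drawn with three carbons and one oxygen.

B: And the right side of the reaction?

A: It shows an alkene and carbon dioxide, and the ring is absent. C2-C1 breaks. C5-O6 breaks.

B: Does anything form between atoms that were apart?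

A: No. C2 and C5 stay bonded, and C2-C5 rises to a double bond. C1 and O6 stay bonded, and O6-C1 rises to a double bond.

B: Where does each ring atom end up?

A: C5 and C2 go to the alkene. C5 keeps its methyl and aryl groups, and C2 becomes the methylene end. C1 and O6 leave with the carbonyl oxygen as carbon dioxide.

B: C5 is a stereocentre on the left. What happens to that?

A: On the left it has four different groups on it. In the alkene it has three neighbours, and the stereocentre is gone.

B: And the methoxy group?

A: It stands meta to C5 on the aryl ring, and it appears unchanged on both sides, as does the methyl group on C5.

B: How high is the barrier of this step?

A: Each number in a solvent rests on single points at the gas-phase geometries, in electronic energy at B3LYP-D3(BJ)/def2-SVP, and is set against the gas phase; the barrier is counted from the minimum at the reactant end of the path; up to 0.5 kcal/mol counts as about the same. For the loss of carbon dioxide from the lactone, the calculation finds a barrier of 30.1 kcal/mol in the gas phase.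

B: With the conductor-like model, acetonitrile lowers the barrier by 6.5 kcal/mol; toluene lowers it by 3.4 kcal/mol.

A: With SMD, acetonitrile lowers the barrier by 5.7 kcal/mol; toluene lowers it by 2.8 kcal/mol.

B: For acetonitrile SMD leaves the barrier 0.8 kcal/mol above the conductor-like model's, the larger of the two gaps between the models.

A: Charges are IAO charges. The labelled atoms are the carbonyl carbon C1, the methylene carbon C2, the ring carbon C5 with its methyl and aryl groups, and the ring oxygen O6; at them C2-C1 and C5-O6 break, and C2-C5 and O6-C1 rise to double bonds.

B: Signs aside, the labelled atoms bear 0.23 e more charge at the transition state than at the reactant end of the path.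

A: In every 100 steps computed alike whose labelled atoms bear over 0.10 e more charge, signs aside, at the transition state, acetonitrile in the conductor-like model lowers the barrier in 64, raises it in 16 and leaves it about the same in 20: this step belongs to the 64 with the lower barrier; in SMD acetonitrile lowers this step's barrier.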